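How high is the barrier of the step `CO[C:6](=[CH2:5])[CH2:1][CH2:8][C:7](C(F)(F)F)=[CH2:4]>>CO[C:6]([CH2:5][CH2:4][C:7](C(F)(F)F)=[CH2:8])=[CH2:1]`, and how far does that number differ from one level of theory to another?

The bond C5-C4 has to form and the bond C1-C8 has to break. C6 carries the methoxy group and C7 the trifluoromethyl group, and both groups stay where they are. In the reactant C6 is double-bonded to C5 and C7 to C4, and the two methylene carbons C1 and C8 form the link between C6 and C7. In the product that link runs through C5 and C4. C6-C1 rises to a double bond. C8-C7 rises to a double bond. C5-C6 drops to a single bond. C7-C4 drops to a single bond.

The step drawn here, read from left to right, is a Cope rearrangement. The molecules on the two sides of this step are the same, though atoms have changed places: the step is degenerate.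

The saddle point and the minima on both sides were optimised at one level, B3LYP-D3(BJ)/def2-SVP, in gas phase. At that saddle point the reacting atoms form a ring of six atoms, in a chair. Every other level named below is a single point on those structures.

How high is the barrier at the level of the optimisation, and what lies between the two sides? Unless something else is named, an energy here is an electronic energy at B3LYP-D3(BJ)/def2-SVP in the gas phase and a barrier is counted from the reactant at its lowest located minimum. The calculation gives a 28.9 kcal/mol barrier above the reactant at its lowest located minimum, in electronic energy at B3LYP-D3(BJ)/def2-SVP in the gas phase. Between the two sides it places a reaction energy of -1.3 kcal/mol between the reactant and the product, each at its lowest located minimum, in electronic energy at B3LYP-D3(BJ)/def2-SVP in the gas phase.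

Now a change of functional on the same basis set: what does B3LYP/def2-SVP give for these structures? This single point comes to a 32.0 kcal/mol barrier above the reactant at its lowest located minimum, in electronic energy at B3LYP/def2-SVP//B3LYP-D3(BJ)/def2-SVP in the gas phase. For the two sides it yields a reaction energy of 0.2 kcal/mol between the reactant and the product, each at its lowest located minimum, in electronic energy at B3LYP/def2-SVP//B3LYP-D3(BJ)/def2-SVP in the gas phase. Set against the level of the optimisation, going from B3LYP-D3(BJ)/def2-SVP to B3LYP/def2-SVP//B3LYP-D3(BJ)/def2-SVP, in electronic energy in the gas phase, raises the barrier, counted from the reactant at its lowest located minimum, by 3.1 kcal/mol.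

Next the basis set changes and the functional stays: what comes out at B3LYP-D3(BJ)/def2-TZVP? Here the calculation has a 30.7 kcal/mol barrier above the reactant at its lowest located minimum, in electronic energy at B3LYP-D3(BJ)/def2-TZVP//B3LYP-D3(BJ)/def2-SVP in the gas phase. Across the step stands a reaction energy of -0.8 kcal/mol between the reactant and the product, each at its lowest located minimum, in electronic energy at B3LYP-D3(BJ)/def2-TZVP//B3LYP-D3(BJ)/def2-SVP in the gas phase. The shift reads as a plain difference: going from B3LYP-D3(BJ)/def2-SVP to B3LYP-D3(BJ)/def2-TZVP//B3LYP-D3(BJ)/def2-SVP, in electronic energy in the gas phase, raises the barrier, counted from the reactant at its lowest located minimum, by 1.8 kcal/mol.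

The remaining level differs from that of the optimisation in functional and basis set alike: what does M06-2X/6-311+G(d,p) give? On the same structures the result is a 31.7 kcal/mol barrier above the reactant at its lowest located minimum, in electronic energy at M06-2X/6-311+G(d,p)//B3LYP-D3(BJ)/def2-SVP in the gas phase. The two sides come out with a reaction energy of -1.4 kcal/mol between the reactant and the product, each at its lowest located minimum, in electronic energy at M06-2X/6-311+G(d,p)//B3LYP-D3(BJ)/def2-SVP in the gas phase. For this last pair of levels, going from B3LYP-D3(BJ)/def2-SVP to M06-2X/6-311+G(d,p)//B3LYP-D3(BJ)/def2-SVP, in electronic energy in the gas phase, raises the barrier, counted from the reactant at its lowest located minimum, by 2.8 kcal/mol.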